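Bonds to make and break in `C[C:5]1(C)[O:1][CH:6]=[C:3]1c1cccc(Cl)c1>>C[C:5](C)=[C:3](c1cccc(Cl)c1)[CH:6]=[O:1]`: O1-C5 breaks, and it is the one bond lost outright.

As drawn, from left to right, this step is a four-electron ring opening of a 2H-oxete.

Left side: a four-membered ring of one oxygen and three carbons, with a single carbon-carbon double bond inside it. Going round by label, the ring runs O1, C6, C3, C5 and closes back on O1. Right side: an open-chain isomer, an aldehyde with C6 as its carbonyl carbon and O1 as its carbonyl oxygen, attached at C3 to an alkene whose other end is C5.

Every bonded pair on the right is already a bonded pair on the left, which leaves the new bonding in the orders. O1-C6 rises to a double bond, giving the carbonyl. C3-C5 rises to a double bond, giving the alkene. C6-C3 drops to a single bond, and this is the ring double bond of the left side.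

Substituents at the reacting atoms: C5 carries two methyl groups, and on the right they are the two methyl groups at the alkene end. C3 carries the meta-chlorophenyl group. C6 carries one hydrogen, which is the aldehyde hydrogen on the right.

In this class one molecule becomes another; each reaction energy is the difference between the reactant and the product, each at its lowest located minimum: what the product side has, less what the reactant side has; the geometries, the harmonic frequencies and the energies all come from one level, B3LYP-D3(BJ)/def2-SVP in the gas phase; free energies are for ideal gases at 298.15 K, each species at 1 atm. This step's reaction energy is -18.8 kcal/mol in electronic energy and -20.6 kcal/mol in free energy: a correction of -1.8 kcal/mol. -1.5 kcal/mol is the entropy term by itself: with the count of molecules unchanged, translation carries over and rotation nearly so; the rest of the correction, -0.3 kcal/mol, is zero-point energy and thermal enthalpy. For the 14,077 computed steps of whatever class in which one molecule becomes another, the largest with 26 non-hydrogen atoms, the corrections centre on a median of 0.0 kcal/mol, with four in five between -1.7 kcal/mol and +2.8 kcal/mol; a step of an unknown class can go by its electronic reaction energy alone, give or take 2.8 kcal/mol. The 319 steps counted for this class have their median correction at -1.3 kcal/mol, and four in five of the corrections lie between -2.0 kcal/mol and -0.7 kcal/mol; the step told here stands inside that range. The finer rule puts the reaction energy in free energy of a further step of the class at its electronic reaction energy less 1.3 kcal/mol, margin 0.7 kcal/mol (how far that range reaches from its median); neither margin says how accurate a reaction energy is at this level: each measures the spread of the correction. This step by the coarser rule: -18.8 kcal/mol unchanged, against -20.6 kcal/mol from the calculation, a gap of 1.8 kcal/mol, inside that rule's margin of 2.8 kcal/mol. Worked with the class's median, -18.8 kcal/mol less 1.3 kcal/mol comes to -20.1 kcal/mol, 0.5 kcal/mol from the computed -20.6 kcal/mol, inside the class's margin of 0.7 kcal/mol; on this step the class's rule is the closer of the two.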